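`COC[C:5]1=[CH:9][CH2:3][C:8]1=O`

A: A methoxymethyl group sits on C5, and C5 is the ring neighbour of the carbonyl carbon C8. C8 carries the carbonyl oxygen. C9 holds one hydrogen and C3 holds two, so C3 is the methylene of the ring.

B: Show me the step as drawn.

A: The step as drawn is `COC[C:5]1=[CH:9][CH2:3][C:8]1=O>>COC[C:5]([CH:9]=[CH2:3])=[C:8]=O`.

B: What kind of ring is that on the left?

A: The ring of the reactant has four carbon atoms. Going round it, one meets C5, C9, C3 and C8, and the ring double bond joins C5 to C9. The step drawn here, read from left to right, is an electrocyclic ring opening of a cyclobutenone to a vinylketene.

B: Which bonds change?

A: C8-C3 breaks. C5-C9 drops to a single bond. C9-C3 rises to a double bond, and C8-C5 rises to a double bond.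

B: Does the side chain stand on either atom of the bond that breaks?

A: The bond that breaks joins C8 and C3, and the side chain stands on C5. In the open structure on the right, C5 is bonded to the side chain, to C9 and to C8. C3 is now the terminal methylene, and C8 holds only C5 and the oxygen.

B: What would one expect from these structures alone? Take the shape of the path.

A: The forecaster reasoned that the opening would pass through a single transition state. It expected no intermediate and no second event, so it expected one continuous stage.

B: And the place of that transition state along the path?

A: The forecaster argued that opening the four-membered ring would release energy. It also expected a ketene beside a terminal alkene to be a less stable arrangement than the conjugated ring. It concluded that the opening would be close to thermoneutral, and it expected a central transition state.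

B: And the height of the barrier?

A: The forecaster thought that the methoxymethyl group would leave the barrier close to that of the unsubstituted ring. It reasoned that a full carbon-carbon single bond would have to break with only partial compensation from the new pi bonds. It guessed its figure for the barrier from that balance.

B: Then let us walk the path. What are the terms for the numbers?

A: The level is B3LYP-D3(BJ)/def2-SVP in the gas phase and the energies are given in electronic energy, unless something else is named; a barrier is counted from the minimum at the reactant end of the path. Charges are IAO charges and bond orders are Wiberg bond orders in the IAO basis.

B: Begin at the reactant side. Where do the atoms of the breaking bond stand near the start of the stretch?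

A: 1% into the stretch of the path in which the bonds change, the electronic energy at B3LYP-D3(BJ)/def2-SVP in the gas phase stands at 6.7 kcal/mol above the minimum at the reactant end of the path; C8-C3 is 1.66 Å long (bond order 0.88).

B: Now the top of the climb. Where on the path does the saddle point sit?

A: The transition state lies at 55% of the stretch of the path in which the bonds change. The blind forecast that the transition state would be central holds: judged by how far the bond changes have come, the transition state is central.

B: How high does it stand?

A: The calculation gives a 25.4 kcal/mol barrier in electronic energy above the minimum at the reactant end of the path at B3LYP-D3(BJ)/def2-SVP in the gas phase. Beside it stands a 28.2 kcal/mol barrier in electronic energy above the minimum at the reactant end of the path at ωB97M-V/def2-TZVP//B3LYP-D3(BJ)/def2-SVP in the gas phase. On the height of the barrier, the blind forecast of 28.0 kcal/mol for the barrier in electronic energy above the minimum at the reactant end of the path at B3LYP-D3(BJ)/def2-SVP in the gas phase was 2.6 kcal/mol too high.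

B: Look down the far side of the saddle point. What remains of the breaking bond there?

A: 77% into the stretch of the path in which the bonds change, the electronic energy at B3LYP-D3(BJ)/def2-SVP in the gas phase stands at 19.8 kcal/mol above the minimum at the reactant end of the path; C8-C3 is 2.26 Å long (bond order 0.22). The point at 77% of that stretch is not the path's end: its energy stands 23.0 kcal/mol above the minimum at the product end of the path. The step has a -3.2 kcal/mol reaction energy in electronic energy between the minima at the two ends of the path at B3LYP-D3(BJ)/def2-SVP in the gas phase.

B: How many stages does the path run in, from one minimum to the other?

A: The blind forecast that the path would run in one stage holds: the path runs in one stage.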